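`[H]/N=C\[C:3](=O)[O:6][CH2:1][CH2:5]O`

Read off the drawing, C3 is the carbonyl carbon of an ester: it bears its doubly bonded oxygen, the ester oxygen O6 and an imine carbon, whose nitrogen carries one hydrogen. O6 in turn carries a two-carbon chain, C1 then C5. Both chain carbons are methylene groups, and C5 ends in a hydroxyl group. No atom carries a formal charge. The reaction as drawn is `[H]/N=C\[C:3](=O)[O:6][CH2:1][CH2:5]O>>[O:6]=[CH2:1].[H]/N=C\[C:3](=O)[CH2:5]O`. The bonds that change in this step: a carbon-carbon bond forms, a carbon-carbon bond breaks, a carbon-oxygen bond breaks and a carbon-oxygen single bond becomes a double bond; the members of its class, steps that start from one molecule, drawn from two public data sets and recomputed here, share this pattern. For the class it counts which bonds change and which of them share an atom, nothing else in the molecule; no member has more than 10 non-hydrogen atoms. In the reactant, C3 and C5 are linked only through O6 and C1. All four changes fall among these four atoms. C5-C3 forms, and this is the one new sigma bond between heavy atoms. C1-C5 breaks. C3-O6 breaks. C1-O6 rises to a double bond. At the saddle point, the reacting atoms C3, O6, C1 and C5 form a ring of four atoms. One molecule enters the step and two leave it. C1 and O6 leave as formaldehyde, `[CH2:1]=[O:6]`, where C1 now bears only its two hydrogens and O6. The other product is the ketone `[H]/N=C\[C:3](=O)[CH2:5]O`, in which C3 now bears C5 where O6 stood, and C5 now bears C3 where C1 stood. On geometries from B3LYP-D3(BJ)/def2-SVP throughout: electronic energies in the gas phase, with barriers from the minimum at the reactant end of the path. 93.6 kcal/mol at B3LYP-D3(BJ)/def2-SVP, 96.1 kcal/mol at ωB97M-V/def2-TZVP: this step's barrier moves by +2.5 kcal/mol between the two. In its class, 107 steps computed alike, the same change comes to +3.0 kcal/mol in the median and to between +0.7 kcal/mol and +5.0 kcal/mol in eight of ten: this step lies inside that span. The barrier at B3LYP-D3(BJ)/def2-SVP with the class's median added came within 2.3 kcal/mol of the barrier at ωB97M-V/def2-TZVP in eight of ten or more of these steps: allow for as much on a next step of the class. If nothing is added, this step's barrier at B3LYP-D3(BJ)/def2-SVP is 2.5 kcal/mol off the one at ωB97M-V/def2-TZVP; with the median added the sum reads 96.6 kcal/mol and misses by 0.5 kcal/mol: within the allowance. This step is itself among the 107 steps counted.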